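The forecaster saw the drawn structures, the bonds that change, the level and the medium; it saw no number of the calculation. The drawn reaction is `C[Se@@:9](=[O:1])[CH2:4]/[CH:8]=[CH:2]/c1ccccn1>>C[Se:9][O:1][C@@H:2](c1ccccn1)[CH:8]=[CH2:4]`. As drawn, from left to right, this step is a [2,3]-sigmatropic rearrangement of an allylic sulfoxide or selenoxide (the Mislow-Evans type). The drawing supplies connectivity and nothing else: it gives no distance and no energy.

Read from the left, Se9 bears O1, a methyl group and the methylene carbon C4. C4 is joined to C8, and C8 is doubly bonded to C2. C2 carries a pyridine ring through the ring carbon next to nitrogen. On the right, O1 sits between Se9 and C2, the methyl group stays on Se9, and the double bond lies between C8 and C4. So C2-O1 forms and C4-Se9 breaks. C2-C8 drops to a single bond, C8-C4 rises to a double bond, and Se9-O1 drops to a single bond. Se9, O1, C2, C8 and C4 are the five atoms in the ring of the reacting atoms.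

The forecaster reasoned that the ring on C2 would conjugate with the starting alkene. It reasoned that this conjugation would be lost as C2 became tetrahedral, and that the barrier would stand slightly above that of a plain allyl case. The forecaster guessed a single value for the barrier. The forecaster judged that the product would be comparatively weakly bound at selenium. It inferred that the transition state should lie roughly in the middle of the path. The forecaster pictured a central pericyclic structure. In such a structure C2-O1 should still be open, and C4-Se9 should be stretched beyond its normal length. The forecaster guessed one distance for each of these two bonds.

The calculation now takes over from the drawing. The path runs in one stage, with a single imaginary frequency of 190i cm-1 at the saddle point.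

Take the breaking bond. The optimised reactant has C4-Se9 measuring 2.05 Å at the reactant end of the path, and the transition state has C4-Se9 measuring 2.61 Å at the transition state. The forecast of 2.45 Å for C4-Se9 was 0.16 Å too short.

The new bond is next. The product has C2-O1 measuring 1.43 Å at the product end of the path, and the transition state has C2-O1 measuring 2.12 Å at the transition state. The forecast of 2.05 Å for C2-O1 was 0.07 Å too short, which counts as a hit.

Distances alone leave open how far each bond has come. By bond order is meant the Wiberg bond order in the IAO basis, by charge the IAO charge, at B3LYP-D3(BJ)/def2-SVP. The three carbon and selenium links around the ring show a C8-C4 bond order of 1.51 at the transition state, a C2-C8 bond order of 1.40 and an Se9-O1 bond order of 1.16. The two bonds that form and break stand at a C2-O1 bond order of 0.32 and a C4-Se9 bond order of 0.33. C2-O1 has made 31% of its change in bond order, and C4-Se9 has made 57% of its change in bond order. C4-Se9 is further along than C2-O1 at the transition state. On average the two forming and breaking bonds stand at 44% of their change in bond order at the transition state, and the pair has a synchronicity of 0.71 at the transition state. The motion across the saddle point offers a second measure: C2-O1 makes up 66% of the stretching of the two forming and breaking bonds in the imaginary mode, and C4-Se9 makes up 34% of the stretching of the two forming and breaking bonds in the imaginary mode. The blind forecast that the transition state would be central holds: the saddle point is central.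

The charges on the selenium and oxygen atoms can be set side by side. The reactant has Se9 with a charge of 1.07 e at the reactant end of the path and O1 with a charge of -0.86 e. The transition state has Se9 with a charge of 0.72 e at the transition state and O1 with a charge of -0.72 e.

Energies remain. Energies are given in electronic energy at ωB97M-V/def2-TZVP//B3LYP-D3(BJ)/def2-SVP in the gas phase, unless something else is named, and a barrier is counted from the minimum at the reactant end of the path. For the whole step the calculation gives a -11.0 kcal/mol reaction energy in electronic energy between the minima at the two ends of the path at ωB97M-V/def2-TZVP//B3LYP-D3(BJ)/def2-SVP in the gas phase.

Now the height of the saddle point. Keeping the structures of the saddle point and of the minima on both sides as B3LYP-D3(BJ)/def2-SVP gave them, the barrier in electronic energy above the minimum at the reactant end of the path in the gas phase is 8.4 kcal/mol at B3LYP-D3(BJ)/def2-SVP, 8.7 kcal/mol at B3LYP-D3(BJ)/6-31G(d), 11.9 kcal/mol at PBE0-D3(BJ)/def2-SVP, 14.7 kcal/mol at PBE0-D3(BJ)/def2-TZVP and 16.9 kcal/mol at ωB97M-V/def2-TZVP. The blind forecast of 16.0 kcal/mol for the barrier in electronic energy above the minimum at the reactant end of the path at ωB97M-V/def2-TZVP//B3LYP-D3(BJ)/def2-SVP in the gas phase was 0.9 kcal/mol too low, which counts as a hit.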